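`Clc1cccc([C:4]2=[CH:8][CH2:3][CH:1]=[CH:7][CH2:10]2)c1>>Clc1cccc(-[c:4]2[cH:8][cH:3][cH:1][cH:7][cH:10]2)c1.[H][H]`

`F[C:4]1=[CH:8][CH2:3][CH:1]=[CH:7][CH2:10]1>>F[c:4]1[cH:8][cH:3][cH:1][cH:7][cH:10]1.[H][H]`

The two reactions drawn here belong to one class: read from left to right, each is a loss of dihydrogen from a cyclohexa-1,4-diene to an arene.

One group is all that separates the two drawings: on C4, the 3-chlorophenyl member carries a 3-chlorophenyl ring and the fluoro member carries a fluorine atom. In the 3-chlorophenyl member, the added ring is joined to C4 through one of its carbons, and its chlorine sits meta to that link. Everything else in the two reactants is the same: a six-membered ring with two double bonds, C8-C4 and C7-C1, and two methylene carbons, C3 and C10, that stand opposite each other in the ring. In both reactions two bonds break and one forms: H3-C3 breaks, C10-H10 breaks, and the two freed hydrogens join in the new bond H3-H10. C4 takes part in none of these three bonds. It is bonded directly to C10, so the changed group sits next to a carbon that gives up a hydrogen, and it stands two bonds from C3 by way of C8. Both rings end as benzene rings, each holding its group on C4. The 3-chlorophenyl member gives a biphenyl with one chlorine on it, the fluoro member gives fluorobenzene, and each gives one molecule of dihydrogen.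

Every barrier below is an electronic energy in the gas phase; the geometries come from B3LYP-D3(BJ)/def2-SVP for both levels; both members' barriers are counted from the reactant at its lowest located minimum; two barriers that lie 1.0 kcal/mol or less apart count as too close to call.

The 3-chlorophenyl member's barrier stands at 46.3 kcal/mol and the fluoro member's at 50.2 kcal/mol at B3LYP-D3(BJ)/def2-SVP; the 3-chlorophenyl member's is the lower by 3.9 kcal/mol.

At B3LYP-D3(BJ)/def2-TZVP the calculation gives 46.4 kcal/mol for the 3-chlorophenyl member and 50.9 kcal/mol for the fluoro member; between the two lies a gap of 4.5 kcal/mol, the 3-chlorophenyl member being the lower.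

With the change of level the 3-chlorophenyl member's barrier moves by +0.1 kcal/mol and the fluoro member's by +0.7 kcal/mol: the gap (the fluoro member's barrier less the 3-chlorophenyl member's) goes from +3.9 kcal/mol to +4.5 kcal/mol and so moves by 0.6 kcal/mol.

Taking the counted pairs of the class together, 107 pairs of 71 reactions, the sizes of the moves have these medians: 0.4 kcal/mol for a barrier, 0.1 kcal/mol for a gap; for eight of ten gaps the move is 0.4 kcal/mol or less; counted over the 45 pairs whose gap is called at B3LYP-D3(BJ)/def2-SVP: the same order at B3LYP-D3(BJ)/def2-TZVP in 41, the other order in none, too close to call in 4; this pair is one of those counted.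

With a further pair of the class in view, what the gap is at B3LYP-D3(BJ)/def2-SVP serves as the estimate at B3LYP-D3(BJ)/def2-TZVP, and eight of ten stay within 0.4 kcal/mol of that; a barrier by itself moves by 0.4 kcal/mol in the median, at least twice as far as a gap (0.1 kcal/mol); these numbers are on the change of level alone, not on how true either level is.

For this pair the gap's move is 0.6 kcal/mol: beyond the 0.4 kcal/mol that covers eight cases of ten; the order of the two holds, with the 3-chlorophenyl member the lower at B3LYP-D3(BJ)/def2-SVP as at B3LYP-D3(BJ)/def2-TZVP.

How often such an estimate holds was counted on some computed cases of the class; for further cases it may hold less often.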